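A butyl chain and a carbonyl oxygen are the two groups on the ring of `CCC[CH2:1][c:3]1[n:8][o:7][c:5](=O)[o:9]1`, a ring of five members. The chain is held by its methylene end C1 to C3, whose ring neighbours are N8 and O9. The carbonyl oxygen sits on C5, and C5 is bonded to O7 and O9. N8 and O7 are bonded to each other, which closes the ring.

What has to happen to reach `CCC[CH2:1][N:8]=[C:3]=[O:9]` and `O=[C:5]=[O:7]`? C1-C3, N8-O7 and C5-O9 break, and the new bond C1-N8 forms. C3-O9 and O7-C5 each rise to a double bond. The butyl chain thus moves from C3 to N8, while C5 leaves with O7 and its carbonyl oxygen as carbon dioxide.

What would one expect from these structures? The forecaster reasoned that N8-O7 should be the weakest link of the ring and the first bond to stretch, because a single bond between two electronegative atoms should suffer lone-pair repulsion. The forecaster reasoned that a primary alkyl group would get little help from its own electrons, so that its shift should lag behind the ring opening. The path should therefore run in two stages: opening at N8-O7, then migration of the butyl group with the departure of carbon dioxide. The transition state should be central, with N8-O7 largely broken and C1-N8 only beginning to form. The forecaster reasoned that the loss of carbon dioxide should make the overall step strongly downhill, which should keep the transition state from drifting toward the product end. The forecaster reasoned that such a ring should come apart on heating without extreme temperatures, and it inferred the height of the barrier from that.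

What do the numbers along the path refer to? Throughout, energies are given in electronic energy at B3LYP-D3(BJ)/def2-SVP in the gas phase, unless something else is named, and a barrier is counted from the minimum at the reactant end of the path. For the bonds, by bond order is meant the Wiberg bond order in the IAO basis.

What does the molecule look like near the reactant end? There are four distances to look at: C1-N8, C1-C3, N8-O7 and C5-O9. 2% into the stretch of the path in which the bonds change, the electronic energy at B3LYP-D3(BJ)/def2-SVP in the gas phase stands at 7.9 kcal/mol above the minimum at the reactant end of the path; C1-N8 is 2.41 Å long (bond order 0.01), C1-C3 is 1.51 Å long (1.00), N8-O7 is 1.47 Å long (0.93), C5-O9 is 1.56 Å long (0.79).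

Where does the transition state lie? The transition state comes at 39% of the stretch of the path in which the bonds change. The blind forecast that the transition state would be central holds: judged by how far the bond changes have come, the transition state is central.

How high is the pass? The calculation gives a barrier of 38.3 kcal/mol in electronic energy above the minimum at the reactant end of the path at B3LYP-D3(BJ)/def2-SVP in the gas phase. Beside it stands a barrier of 41.9 kcal/mol in electronic energy above the minimum at the reactant end of the path at ωB97M-V/def2-TZVP//B3LYP-D3(BJ)/def2-SVP in the gas phase. As to the height, the blind forecast of 34.0 kcal/mol for the barrier in electronic energy above the minimum at the reactant end of the path at B3LYP-D3(BJ)/def2-SVP in the gas phase lies 4.3 kcal/mol under the calculated value.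

What do the four bonds look like on the far side of the summit? C1 is the atom to watch, between C3 and N8. 75% into the stretch of the path in which the bonds change, the electronic energy at B3LYP-D3(BJ)/def2-SVP in the gas phase stands at 10.5 kcal/mol above the minimum at the reactant end of the path; C1-N8 is 1.82 Å long (bond order 0.62), C1-C3 is 1.87 Å long (0.27), N8-O7 is 2.49 Å long (0.01), C5-O9 is 2.52 Å long (0.02).

Do the bonds change together or one after the other? Of the two ring bonds, C5-O9 reaches half of its change at 18% of the stretch of the path in which the bonds change, and N8-O7 reaches half of its change at 32% of that stretch. The forecast that N8-O7 would be the first bond to lengthen does not hold: C5-O9 runs ahead of it. At the butyl carbon, C1-C3 reaches half of its change at 60% of that stretch, and C1-N8 reaches half of its change at 66% of that stretch. Concerning the sequence, the blind forecast that N8-O7 would change before C1-N8 along the path holds: along the path C1-N8 lags behind N8-O7. The forecast that the path would run in two stages does not hold: the path has a single stage.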